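How high is the barrier for this ring to move? I turn to the drawing. `C([NH:5][C@@H:1]1[C@@H:2]([OH:7])[C@H:3]([OH:10])[C@H:11]([O:6][C@@H:9]1[NH:8]c1ccc2c(nccn2)c1)[CH2:4]O)(=O)C` Coordinates and energies are those of a neural network potential, OrbMol v2. I trace the ring first: C1-C9-O6-C11-C3-C2, with O6 as its only oxygen. No bond forms or breaks: this is a tetrahydropyran ring leaving its chair. I walk around it atom by atom. C1 carries N5, the nitrogen of an acetamido group. Its neighbour C9 carries N8, and N8 holds a quinoxaline, a benzene ring fused to a diazine ring. I note that C9 is bonded to O6 and N8 at once. On the far side of O6, C11 carries C4, a hydroxymethyl carbon. C3 holds the hydroxyl O10, and C2 holds the hydroxyl O7. I now have every ring substituent in view. The drawing alone leaves me with questions. Where does each group stand? N5 on C1 is equatorial, N8 on C9 is axial, C4 on C11 is equatorial, O10 on C3 is equatorial and O7 on C2 is equatorial in the starting chair. Which chair sits lower? Whether this chair is the lower of the two was not computed. What shape does the ring reach when it leaves this chair? The ring begins as a chair and finishes as a boat-like form. How deep is the pucker along the way? In the chair the total pucker of the ring is 0.58 Å, at the saddle point 0.61 Å, in the boat-like form 0.76 Å. The potential imitates ωB97M-V in def2-TZVPD. Now I turn to the energies. Numbers mean gas-phase electronic energy, measured from the first minimum. I find a barrier of 11.0 kcal/mol. The path was traced from a single starting conformer. Counted from the start, the final form is 9.0 kcal/mol higher. I also read off 2.0 kcal/mol for the reverse step. This is the first leg of a ring inversion; the way on to the other chair was not computed.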